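`c1cc(/[CH:9]=[CH:3]\[CH2:1][O:2][CH:5]=[CH2:7])co1>>c1cc([C@H:9]([CH2:7][CH:5]=[O:2])[CH:3]=[CH2:1])co1`

`N#CC/[CH:9]=[CH:3]\[CH2:1][O:2][CH:5]=[CH2:7]>>N#CC[C@@H:9]([CH2:7][CH:5]=[O:2])[CH:3]=[CH2:1]`

Each of the two reactions drawn here, read from left to right, is a Claisen-type [3,3]-sigmatropic rearrangement of an allyl vinyl or allyl aryl ether, sulfide or amine.

The reacting skeleton is the same in both reactions. Each substrate is an ether in which O2 carries two carbon chains: a vinyl group, made up of C5 and C7, and an allyl chain running from the methylene C1 through C3 to C9. In the same step, C7-C9 forms and O2-C1 breaks. C5-O2 rises to a double bond, C1-C3 rises to a double bond, C3-C9 drops to a single bond, and C7-C5 drops to a single bond. The one change between the reactions is the group on C9, an atom of the drawn double bond and one end of the new bond. In the 3-furyl member that group is a five-membered furan ring, attached directly to C9 through a ring carbon. In the cyanomethyl member it is a methylene carbon bonded to C9 and bearing a cyano group. Each product is an aldehyde, with C5 as its carbonyl carbon and O2 as its oxygen. C7 is a methylene linking that carbonyl carbon to C9, and C9 bears a hydrogen, the changed group and a terminal vinyl group made up of C3 and C1.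

No lower barrier is named where the two lie within 1.0 kcal/mol; no structure is optimised anew for either level: the geometries are those of B3LYP-D3(BJ)/def2-SVP; the barriers are given in electronic energy, in the gas phase; for either member a barrier is the height above the reactant at its lowest located minimum.

At B3LYP/def2-SVP, the 3-furyl member has a barrier of 34.0 kcal/mol and the cyanomethyl member one of 31.6 kcal/mol; between the two lies a gap of 2.4 kcal/mol, the cyanomethyl member being the lower.

The 3-furyl member comes to a barrier of 30.2 kcal/mol at B3LYP-D3(BJ)/def2-SVP, the cyanomethyl member to one of 27.8 kcal/mol; the cyanomethyl member's is the lower by 2.4 kcal/mol.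

With the change of level the 3-furyl member's barrier moves by -3.8 kcal/mol and the cyanomethyl member's by -3.8 kcal/mol; the gap, the cyanomethyl member's barrier less the 3-furyl member's, stays at -2.4 kcal/mol: unchanged to the tenth.

With 1,500 pairs of 1,538 reactions of this class counted, the sizes of the moves have these medians: 3.3 kcal/mol for a barrier, 0.5 kcal/mol for a gap; for eight of ten gaps the move is 1.0 kcal/mol or less; counted over the 877 pairs whose gap is called at B3LYP/def2-SVP: the same order at B3LYP-D3(BJ)/def2-SVP in 732, the other order in none, too close to call in 145; this pair is one of those counted.

Turning to a further pair of the class, the gap at B3LYP-D3(BJ)/def2-SVP is estimated as the gap at B3LYP/def2-SVP, plus or minus 1.0 kcal/mol in eight cases of ten; against a gap's 0.5 kcal/mol, a barrier's own median move is 3.3 kcal/mol: twice as much or more; these numbers are on the change of level alone, not on how true either level is.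

This pair's gap moves by 0.0 kcal/mol, within the allowance of 1.0 kcal/mol; the cyanomethyl member has the lower barrier at B3LYP/def2-SVP and at B3LYP-D3(BJ)/def2-SVP alike: the order holds.

How often such an estimate holds was counted on some computed cases of the class; for further cases it may hold less often.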